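`CC[C:5]1=[CH:8][C@H:6]2O[C@@H:3]1[CH:4]=[CH:9]2`

The bonds to look at are C6-C9 and C3-C4 in `CC[C:5]1=[CH:8][C@H:6]2O[C@@H:3]1[CH:4]=[CH:9]2>>CC[c:5]1[cH:8][cH:6]o[cH:3]1.[CH:9]#[CH:4]`. The step drawn here, read from left to right, is a retro-Diels-Alder loss of an alkyne from a 7-oxanorbornadiene to a furan. On the left stands one molecule, `CC[C:5]1=[CH:8][C@@H:6]2[CH:9]=[CH:4][C@H:3]1O2`: its oxygen bridges C3 and C6, and two carbon bridges link the same two atoms, C4-C9 and C8-C5, each drawn as a double bond. On the right stand two molecules: the furan `CC[c:5]1[cH:8][cH:6]o[cH:3]1`, built from C3, C5, C6, C8 and the oxygen, and ethyne `[CH:9]#[CH:4]`, built from C4 and C9. C6-C9 and C3-C4 break. No new bond joins two atoms that were unbonded on the left. The remaining change is one of drawn bond order: C4-C9 rises to a triple bond, C8-C5 drops to a single bond, and C6-C8 and C5-C3 each rise to a double bond in the furan as drawn. The one substituent is an ethyl group on C5. C3, C4, C6, C8 and C9 each carry one hydrogen. C3-C4 breaks at the bridgehead bonded to the ethyl-bearing carbon, and C6-C9 breaks at the bridgehead bonded to C8. Throughout this class one molecule becomes two; both reaction energies are differences between the separate, relaxed molecules of the two sides, product side less reactant side; geometries, harmonic frequencies and energies are all computed at B3LYP-D3(BJ)/def2-SVP in the gas phase; free energies are for ideal gases at 298.15 K, each species at 1 atm. For this step the calculation gives a reaction energy of 14.8 kcal/mol in electronic energy and of -0.4 kcal/mol in free energy: its correction is -15.2 kcal/mol. One molecule ends as two, so vibration has turned into free motion: the entropy term alone comes to -12.7 kcal/mol; zero-point energy and thermal enthalpy make up the other -2.5 kcal/mol of the correction. Leaving the class aside and counting all 8,144 computed steps in which one molecule becomes two, none larger than 24 non-hydrogen atoms, the correction has a median of -15.1 kcal/mol, and four in five lie between -17.1 kcal/mol and -13.3 kcal/mol; for a similar step of a class not counted here: take 15.1 kcal/mol off its electronic reaction energy; margin 2.0 kcal/mol. The margin is too narrow for some kinds of splitting, though, which take off about 18 kcal/mol. Among 242 counted steps of this class the median correction is -15.6 kcal/mol; -17.3 kcal/mol to -14.8 kcal/mol holds four in five; the step told here stands inside that range. For a further step of the class: take 15.6 kcal/mol off its electronic reaction energy to obtain the one in free energy; margin 1.7 kcal/mol, as far as that range reaches from the median; both margins are on the correction between the two kinds of energy, neither on the level's own error. On this step, by the count of molecules alone, 14.8 kcal/mol less 15.1 kcal/mol gives -0.3 kcal/mol, 0.1 kcal/mol from the computed -0.4 kcal/mol: inside the count's margin of 2.0 kcal/mol. With the class's median instead, 14.8 kcal/mol less 15.6 kcal/mol makes -0.8 kcal/mol, 0.4 kcal/mol away from the computed -0.4 kcal/mol, inside the class's margin of 1.7 kcal/mol; on this step the rule by the count of molecules is the closer of the two.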